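I start with the drawing, `C=[C:7]([CH:9]=O)[CH2:3][O:4]N`. C7 is an alkene carbon. It carries a terminal methylene group, the aldehyde carbon C9 and the methylene carbon C3. C3 is bonded to O4, and O4 bears an amino group. C9 holds its own hydrogen and its carbonyl oxygen.

Now the products, `C=[C:7]=[CH2:3]` and `N[O:4][CH:9]=O`. I go through the bonds one at a time. C9 ends up on O4, so C9-O4 forms. C9 leaves the carbon chain, so C7-C9 breaks. O4 leaves the methylene carbon, so C3-O4 breaks. That leaves C3 and C7 side by side, each short of a partner, and C3-C7 rises to a double bond. C7 then has two double bonds, one to each methylene end. The other fragment keeps the amino group on O4 and the carbonyl oxygen on C9.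

I trace the reacting atoms: C9, O4, C3, C7, and again C9. At the saddle point these reacting atoms form a ring of four atoms. One bond forms and two bonds break in the same step.

Now I need an energy, and I fix the convention beforehand: barriers are counted from the minimum at the reactant end of the path; unless something else is named they are given in electronic energy, in the gas phase, at B3LYP-D3(BJ)/def2-SVP. The saddle point and the minima on both sides were optimised at B3LYP-D3(BJ)/def2-SVP. Every other level is a single point on those geometries.

My questions are these. How high is the barrier of this four-atom exchange? What does a change of level do to that number? Does leaving out the dispersion term move it? What happens with the two levels that use the other basis set?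

I take the shifts in order of the names, beginning with the closest relative of the geometry's own level. There, in electronic energy in the gas phase, the change from B3LYP-D3(BJ)/def2-SVP to B3LYP/def2-SVP//B3LYP-D3(BJ)/def2-SVP moves the barrier, counted from the minimum at the reactant end of the path, by 0.6 kcal/mol, which counts as about the same. I note that and move on.

Next comes a different name with a different basis set. Here, in electronic energy in the gas phase, the change from B3LYP-D3(BJ)/def2-SVP to M06-2X/def2-TZVP//B3LYP-D3(BJ)/def2-SVP raises the barrier, counted from the minimum at the reactant end of the path, by 5.3 kcal/mol. Noted as well.

One level remains, with that same basis set. For it, in electronic energy in the gas phase, the change from B3LYP-D3(BJ)/def2-SVP to ωB97M-V/def2-TZVP//B3LYP-D3(BJ)/def2-SVP raises the barrier, counted from the minimum at the reactant end of the path, by 3.9 kcal/mol.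

Those are the three shifts. Now I want the barriers themselves, in the same order of levels. In the calculation, with the saddle point and the minima on both sides kept as optimised at B3LYP-D3(BJ)/def2-SVP, the barrier in electronic energy above the minimum at the reactant end of the path in the gas phase comes to 68.3 kcal/mol at B3LYP-D3(BJ)/def2-SVP, 68.9 kcal/mol at B3LYP/def2-SVP, 73.6 kcal/mol at M06-2X/def2-TZVP and 72.2 kcal/mol at ωB97M-V/def2-TZVP.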